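Two structures are in front of you, and a forecaster has seen nothing else. The forecaster thought at once of a formyl group that would shift from one carbon to another while a small ring would close.

What can you read off the drawings yourself? The reactant is `[H]/N=[C:3](\C/[CH:6]=[C:4](\C)N)[CH:5]=O`, an open chain. C3 is the imine carbon and carries the formyl carbon C5. A methylene group joins C3 to C6, and C6 is double-bonded to C4, which bears a methyl group and an amino group. The product is `[H]/N=[C:3]1\C[CH:6]1[C:4](C)(N)[CH:5]=O`. There C3, the methylene carbon and C6 make a three-membered ring, and the formyl group sits on C4. So three bonds change in the drawings: C3-C6 forms, C4-C5 forms, and C3-C5 breaks. The four reacting atoms make a ring of four at the saddle point.

How did the reasoning go on? The forecaster reasoned that the amino group on C4 would make C6 the nucleophilic end of the double bond. It reasoned that C6 would attack the imine carbon C3, and that the formyl group would be displaced from C3 and picked up at C4. The imine nitrogen was thought to take up electron density and to steady the transition state somewhat. Against this, the forecaster pictured a formyl carbon that would have to bridge C3 and C4 over a small ring in the making. An acyl shift of that kind should cost a great deal, the forecaster argued. For the geometry, the forecaster expected a stretched C3-C5 and a somewhat longer C3-C6. The forecaster judged that ring closure and acyl transfer would each be partly done, and that the transition state would therefore be central.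

Now the calculation. What does the saddle point look like? It shows lengths of 1.82 Å for C3-C6 and 1.65 Å for C4-C5 and 1.72 Å for C3-C5 at the transition state. A word on the measures that come next: the bond orders are of Wiberg's kind, in the IAO basis and the charges are IAO charges, at B3LYP-D3(BJ)/def2-SVP on the data set's geometries. How far has each bond come? Here C3-C6 has made 40% of its change in bond order at the transition state, C4-C5 has made 80% of its change in bond order, and C3-C5 has made 33% of its change in bond order. The average is the number to keep in mind: on average the three forming and breaking bonds stand at 51% of their change in bond order. The old double bond appears as C4-C6 with a bond order of 1.07.

How high is the climb? On the convention for the energies: what follows is electronic energy at B3LYP-D3/TZVP in the gas phase wherever nothing else is named, with each barrier counted from the reactant as the data set optimised it on its own. The RGD1 data set reports no path followed from this saddle point at a DFT level; it assigned the saddle point to this reaction with a trained classifier; the energies, at B3LYP-D3/TZVP, are the set's own, and the bond orders and charges are ours, at B3LYP-D3(BJ)/def2-SVP on the set's geometries. The calculation gives a barrier of 87.7 kcal/mol in electronic energy at B3LYP-D3/TZVP in the gas phase (above the reactant as the data set optimised it on its own). For the two sides it gives a reaction energy of 27.6 kcal/mol in electronic energy at B3LYP-D3/TZVP in the gas phase (between the molecules of the two sides, each as the data set optimised it on its own). For the way back it gives a reverse barrier in electronic energy at B3LYP-D3/TZVP in the gas phase (above the product as the data set optimised it on its own) that comes to 60.1 kcal/mol.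

Take the verdicts one at a time. On the barrier: the blind forecast of 45.0 kcal/mol for the barrier in electronic energy at B3LYP-D3/TZVP in the gas phase (above the reactant as the data set optimised it on its own) lies 42.7 kcal/mol under the calculated value. On the ring-closing bond: the blind forecast of 2.15 Å for C3-C6 at the transition state is 0.33 Å longer than the calculated value. On the bond to the formyl carbon: the forecast of 2.05 Å for C3-C5 is 0.33 Å longer than the calculated value. On the position of the saddle point: the blind forecast that the transition state would be central holds: this is a central transition state.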